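`CCC(CC)[S@@H+:5][SiH2-:6]>>CCC(CC)[S:5][SiH3:6]`

`Clc1ccc(C(c2ccc(Cl)cc2)[S@H+:5][SiH2-:6])cc1>>Clc1ccc(C(c2ccc(Cl)cc2)[S:5][SiH3:6])cc1`

Each of the two reactions drawn here, read from left to right, is a shift of a hydrogen from sulfur to silicon in the Lewis adduct of a silylene with a single thiol molecule, the second half of the insertion into the S-H bond, computed in the gas phase.

Same in both reactions: the reacting core. S5 is a sulfur with a positive formal charge, and it carries H5, a carbon and Si6. Si6 is a silicon with a negative formal charge and two hydrogens of its own. Note to self: the thiol part is the sulfur with its hydrogen and carbon group, the silylene part is Si6 with its two hydrogens.

The bond changes are the same for the ethyl member and the 4-chlorophenyl member: Si6-H5 forms and S5-H5 breaks. Si6-S5 is drawn as a single bond on both sides.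

The carbon on S5 has one hydrogen in both molecules, and its two remaining positions are where the members differ. The ethyl member has two ethyl groups there. The 4-chlorophenyl member has two 4-chlorophenyl groups there, each ring with its chlorine para to that carbon. So the changed group is on neither S5 nor Si6. It stands one atom further off than the carbon next to S5, on a carbon that neither gains nor loses a bond as drawn.

Each product is a neutral molecule with no formal charges. S5 has two bonds, one to the carbon and one to Si6, and Si6 carries three hydrogens, the former H5 among them.

At 1.0 kcal/mol or less a gap counts as too close to call; either member's barrier starts from the reactant at its lowest located minimum; no structure is optimised anew for the other kind of energy: geometries and harmonic frequencies are those of B3LYP-D3(BJ)/def2-SVP; the level B3LYP-D3(BJ)/def2-SVP and the gas phase apply to every barrier here; a zero-point-corrected energy holds the electronic energy and the zero-point energy of the harmonic vibrations.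

The barriers in electronic energy are 16.3 kcal/mol for the ethyl member and 14.8 kcal/mol for the 4-chlorophenyl member; the gap is 1.5 kcal/mol, and the lower barrier is the 4-chlorophenyl member's.

In the zero-point-corrected energy the barrier is 14.1 kcal/mol for the ethyl member and 12.3 kcal/mol for the 4-chlorophenyl member, a gap of 1.8 kcal/mol with the 4-chlorophenyl member as the lower.

Between electronic energy and the zero-point-corrected energy the two barriers move by -2.2 kcal/mol (the ethyl member) and -2.5 kcal/mol (the 4-chlorophenyl member); with its sign, as the 4-chlorophenyl member's barrier less the ethyl member's, the gap reads -1.5 kcal/mol and then -1.8 kcal/mol: a move of 0.3 kcal/mol.

Taking the counted pairs of the class together, 123 pairs of 117 reactions, the sizes of the moves have these medians: 2.3 kcal/mol for a barrier, 0.1 kcal/mol for a gap; for eight of ten gaps the move is 0.2 kcal/mol or less; of the 50 pairs with a called gap in electronic energy the order is the same in the zero-point-corrected energy for 49, the other way round for none and too close to call for 1; the class's count takes in this pair too.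

As for a further pair of this class, what the gap is in electronic energy serves as the estimate in the zero-point-corrected energy, and eight of ten stay within 0.2 kcal/mol of that; a barrier by itself moves by 2.3 kcal/mol in the median, at least twice as far as a gap (0.1 kcal/mol); how true the harmonic treatment is lies outside these numbers.

With 0.3 kcal/mol, the move of this pair's gap lies beyond the allowance of 0.2 kcal/mol; the order of the two holds, with the 4-chlorophenyl member the lower in electronic energy as in the zero-point-corrected energy.

How often such an estimate holds was counted on some computed cases of the class; for further cases it may hold less often.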